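`O=[C:5]=[CH:3]Br.CC(C)[CH:7]=[O:1]`

Notes to self on the bromine case. Two bonds have to be made, C3-C7 and C5-O1. Two others stay in place and change order: C3-C5 drops to a single bond, and C7-O1 drops to a single bond. The starting materials are `O=[C:5]=[CH:3]Br`, where C3 carries the bromine and C5 sits between C3 and its own oxygen, and `CC(C)[CH:7]=[O:1]`, where C7 is the aldehyde carbon carrying the isopropyl group and O1 is its oxygen. Now walk round the product `CC(C)[C@@H:7]1[O:1][C:5](=O)[C@@H:3]1Br`: C3 to C7, C7 to O1, O1 to C5, C5 back to C3. That makes a four-membered ring, with C5 keeping its exocyclic oxygen as a carbonyl and C3 keeping the bromine.

The saddle point and the minima on both sides were optimised at B3LYP-D3(BJ)/def2-SVP. Every other level here is a single point on those structures. So, the open questions for later me: how high is the barrier at the level that found the structures, how much energy does the step release, and what do those two numbers become at the other levels? I am only collecting what each level gives for this one saddle point, with no ranking of the levels.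

Energies are given in electronic energy at B3LYP-D3(BJ)/def2-SVP in the gas phase, unless something else is named, and a barrier is counted from the separated molecules. For this step, the calculation gives a 20.3 kcal/mol barrier in electronic energy above the separated molecules at B3LYP-D3(BJ)/def2-SVP in the gas phase. Going all the way to the four-membered ring, the step has a reaction energy of -36.3 kcal/mol in electronic energy between the separate, relaxed molecules of the two sides at B3LYP-D3(BJ)/def2-SVP in the gas phase.

Two further levels remain. What becomes of the barrier? The single points give a 25.0 kcal/mol barrier in electronic energy above the separated molecules at M06-2X/def2-TZVP//B3LYP-D3(BJ)/def2-SVP in the gas phase. In electronic energy in the gas phase, the change from B3LYP-D3(BJ)/def2-SVP to M06-2X/def2-TZVP//B3LYP-D3(BJ)/def2-SVP raises the barrier, counted from the separated molecules, by 4.7 kcal/mol. And the reaction energy? For that, the step has a reaction energy of -35.6 kcal/mol in electronic energy between the separate, relaxed molecules of the two sides at M06-2X/def2-TZVP//B3LYP-D3(BJ)/def2-SVP in the gas phase.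

Now the same two questions again. On the barrier, the step has a 26.0 kcal/mol barrier in electronic energy above the separated molecules at ωB97X-D/def2-TZVP//B3LYP-D3(BJ)/def2-SVP in the gas phase. In electronic energy in the gas phase, the change from B3LYP-D3(BJ)/def2-SVP to ωB97X-D/def2-TZVP//B3LYP-D3(BJ)/def2-SVP raises the barrier, counted from the separated molecules, by 5.7 kcal/mol. For the whole step, the single points give a reaction energy of -35.7 kcal/mol in electronic energy between the separate, relaxed molecules of the two sides at ωB97X-D/def2-TZVP//B3LYP-D3(BJ)/def2-SVP in the gas phase.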